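The reaction as drawn is `c1c(c(OC)c(OC[CH:2]=[CH2:8])[c:5]c1[C@H]([C@H]1[C@@H](C(OC1)=O)C)c1cc(OC)c(OC)c(c1)OC)OC>>c12c(c(OC)cc([c:5]1[CH2:8][CH:2]CO2)[C@H]([C@@H]1COC(=O)[C@H]1C)c1cc(OC)c(OC)c(c1)OC)OC`. In the reactant, C5 is the radical carbon of an aromatic ring and carries no hydrogen. One of its ring neighbours bears the allyloxy group, whose oxygen is joined through a methylene to C2. The other ring neighbour bears the carbon that links a second aryl ring and the lactone ring. C2 carries one hydrogen, and C8 is the terminal methylene of the double bond. As drawn, the step is a closure of a six-membered ring by an aryl radical on an allyl group. One bond forms, C8-C5, and C8-C2 becomes single. No bond is drawn as broken, and in the product the unpaired electron is drawn on C2. How long is the forming bond at the saddle point, and how much has the double bond stretched there? The transition state shows C8-C5 measuring 2.27 Å in the transition structure, against a C8-C5 distance of 1.52 Å at the path's product end. For the other bond, the calculation yields C8-C2 at 1.32 Å at the start of the path, a C8-C2 distance of 1.35 Å at the saddle point and a C8-C2 distance of 1.49 Å at the product end. How high is the barrier, and where does the step finish? Turning to the energies, counting starts at the starting minimum, in gas-phase free energy (Grimme's treatment of low modes, at 298 K and 1 atm). A neural network potential named OrbMol v2 gave both energies and geometries. The climb to the transition state comes out as a 9.4 kcal/mol barrier. For the step as a whole, the calculation shows a -24.9 kcal/mol reaction energy, between the minima at either end. One starting conformer lies behind the barrier. The potential stands in for ωB97M-V in def2-TZVPD.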